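`C/[N:4]=[C:1](\N)[N:7](O)[C:9](C)=O`

Which bonds have to be made and broken here, and what becomes of C9-N4 and N7-C9? Read the reaction as drawn: `C/[N:4]=[C:1](\N)[N:7](O)[C:9](C)=O>>C[N:4]([C:9](C)=O)/[C:1](N)=[N:7]/O`. The bonds that change in this step: a carbon-nitrogen bond forms, a carbon-nitrogen bond breaks, a carbon-nitrogen single bond becomes a double bond and a carbon-nitrogen double bond becomes a single bond; the members of its class, steps that start from one molecule, drawn from a public data set and recomputed here, share this pattern. For the class it counts which bonds change and which of them share an atom, nothing else in the molecule; no member has more than 9 non-hydrogen atoms.

What is the starting molecule, then? You are looking at a guanidine: C1 is its central carbon, bonded to three nitrogens. N4 is joined to C1 by a double bond and carries a methyl group. The third nitrogen on C1 is an unlabelled amino group. N7 is joined to C1 by a single bond and carries two groups, a hydroxyl group and an acetyl group. C9 is the carbonyl carbon of that acetyl group, and it bears the carbonyl oxygen and a methyl group.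

What has to happen to that acetyl carbon? C9-N4 forms and N7-C9 breaks, all within one molecule. And the two links from C1 to these nitrogens? In the same step, N7-C1 rises to a double bond and C1-N4 drops to a single bond. At the saddle point, the reacting atoms C1, N4, C9 and N7 form a ring of four atoms.

What is new in the product? It is again a guanidine, but now N4 bears the acetyl group beside its methyl group, and N7, double-bonded to C1, bears the hydroxyl group alone.

One level throughout, B3LYP-D3(BJ)/def2-SVP, geometries and harmonic frequencies included; 298.15 K, an ideal gas at 1 atm; in this class one molecule passes through the saddle point; each barrier is taken from the minimum at the reactant end of the path. Zero-point energy, thermal enthalpy and entropy all change on the way up; the first two changes, and minus the temperature times the third, make the electronic barrier a free energy of activation. A correction of +1.4 kcal/mol leads from this step's barrier of 22.7 kcal/mol in electronic energy to 24.1 kcal/mol in free energy. The class is counted over 76 steps: their median correction is -1.8 kcal/mol, and four in five of them fall between -3.2 kcal/mol and -0.7 kcal/mol; the step told here lies over that range. For a further step of the class: its electronic barrier less 1.8 kcal/mol, margin 1.4 kcal/mol: enough in at least four of five counted steps. Here: 22.7 kcal/mol less 1.8 kcal/mol leaves 20.9 kcal/mol, against 24.1 kcal/mol computed: 3.2 kcal/mol apart, outside the margin.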